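Start with the bonds you have to make and break in `C[SiH:9](C)[CH2:4]/[CH:6]=[CH:3]/c1cccc(C#N)c1>>C[SiH:9](C)[C@@H:3](c1cccc(C#N)c1)[CH:6]=[CH2:4]`: Si9-C3 forms and Si9-C4 breaks. The step drawn here, read from left to right, is a 1,3-silyl shift of an allylsilane. Now read the neighbours off the drawing. Si9 carries two methyl groups and a hydrogen. C4 is a methylene end, and C3 bears a benzene ring with a cyano group in the meta position. In the same step C4-C6 rises to a double bond and C6-C3 drops to a single bond.

So what do you ask? Does Si9 leave C4 and then bind C3, or does all of this happen in one motion? How far has each bond come at the saddle point? How high is the climb?

Take the motion. The path has a single stage. The saddle point on it has a single imaginary frequency of 274i cm-1. How far is silicon from each carbon there? The journey opens with an Si9-C4 distance of 1.91 Å at the reactant end of the path. The saddle point shows Si9-C3 at 2.39 Å and Si9-C4 at 2.50 Å at the transition state, and the journey closes with an Si9-C3 distance of 1.93 Å at the product end of the path.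

Now for how far each bond has come. The charges are IAO charges and the bond orders are of Wiberg's kind, in the IAO basis, at B3LYP-D3(BJ)/def2-SVP. At the saddle point you read Si9-C3 with a bond order of 0.22 at the transition state and Si9-C4 with a bond order of 0.18. Put as progress, Si9-C3 stands at 25% of its change in bond order, while Si9-C4 stands at 82% of its change in bond order. Which one is in front? Along the path Si9-C3 lags behind Si9-C4. Where does the saddle point lie between the two ends? On average the two forming and breaking bonds stand at 53% of their change in bond order at the transition state, and the transition state is central.

Which carbon picks up electrons on the way? C4 goes from C4 with a charge of -0.51 e at the reactant end of the path to C4 with a charge of -0.41 e at the transition state. C3 goes from C3 with a charge of -0.17 e at the reactant end of the path to C3 with a charge of -0.28 e at the transition state.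

Now, how high is the climb? Barriers are counted from the reactant at its lowest located minimum; unless something else is named they are given in electronic energy, in the gas phase, at M06-2X/def2-TZVP//B3LYP-D3(BJ)/def2-SVP. The calculation gives a barrier of 45.2 kcal/mol in electronic energy above the reactant at its lowest located minimum at M06-2X/def2-TZVP//B3LYP-D3(BJ)/def2-SVP in the gas phase. And where does the step end? On the far side you arrive at a reaction energy in electronic energy between the separate, relaxed molecules of the two sides at M06-2X/def2-TZVP//B3LYP-D3(BJ)/def2-SVP in the gas phase that comes to 4.3 kcal/mol.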